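Four ways lead from `CC/[CH:8]=[N+:5](/C)[O-:4]` and `C[C:6]([N+](=O)[O-])=[CH2:3]` to a five-membered ring: how high is each barrier, and which of them does the calculation tell apart?

Start with what the drawings fix. One molecule offers C8 and O4 as its two ends, joined through N5. The other offers the two carbons of its double bond: the methylene end C3, and C6, which carries the methyl and the nitro group. Two bonds form on every path, C8-N5 drops to a single bond, and C3-C6 drops to a single bond.

The fork lies in which carbon meets which end. One pairing, `CC/[CH:8]=[N+:5](/C)[O-:4].C[C:6]([N+](=O)[O-])=[CH2:3]>>CC[C@H:8]1[N:5](C)[O:4][C@:6](C)([N+](=O)[O-])[CH2:3]1`, has C8-C3 and O4-C6 as new bonds and places the substituted carbon at oxygen. The other pairing, `CC/[CH:8]=[N+:5](/C)[O-:4].C[C:6]([N+](=O)[O-])=[CH2:3]>>CC[C@@H:8]1[N:5](C)[O:4][CH2:3][C@:6]1(C)[N+](=O)[O-]`, has C8-C6 and O4-C3 as new bonds and places the substituted carbon at carbon. Each pairing comes under two names, endo and exo, and in all four transition states the reacting atoms form a ring of five atoms. The endo substituted carbon at oxygen path ends at `CC[C@@H]1C[C@@](C)([N+](=O)[O-])ON1C`, the exo substituted carbon at carbon path at `CC[C@@H]1N(C)OC[C@]1(C)[N+](=O)[O-]`, the exo substituted carbon at oxygen path at `CC[C@H]1C[C@@](C)([N+](=O)[O-])ON1C` and the endo substituted carbon at carbon path at `CC[C@H]1N(C)OC[C@]1(C)[N+](=O)[O-]`.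

Three things stay open. How long are the new bonds at each transition state? How high is each barrier? And do the barriers divide by pairing, by endo and exo, or by neither?

One optimised structure shows lengths of 2.04 Å for C8-C3 and 2.26 Å for O4-C6 at the transition state of the endo substituted carbon at oxygen path. Beside it stands the structure with lengths of 2.33 Å for C8-C6 and 1.88 Å for O4-C3 at the transition state of the exo substituted carbon at carbon path. Then come lengths of 2.08 Å for C8-C3 and 2.20 Å for O4-C6 at the transition state of the exo substituted carbon at oxygen path, and lengths of 2.35 Å for C8-C6 and 1.84 Å for O4-C3 at the transition state of the endo substituted carbon at carbon path.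

The heights come next. Energies are given in electronic energy at ωB97M-V/def2-TZVP//B3LYP-D3(BJ)/def2-SVP in the gas phase, unless something else is named, and a barrier is counted from the separated molecules. In rising order of the barrier in electronic energy above the separated molecules at ωB97M-V/def2-TZVP//B3LYP-D3(BJ)/def2-SVP in the gas phase: the endo substituted carbon at oxygen path, 8.4 kcal/mol, and the endo substituted carbon at carbon path, 8.8 kcal/mol, about the same; the exo substituted carbon at oxygen path, 11.0 kcal/mol, and the exo substituted carbon at carbon path, 11.1 kcal/mol, about the same. For the two endo paths, the barrier in electronic energy above the separated molecules at ωB97M-V/def2-TZVP//B3LYP-D3(BJ)/def2-SVP in the gas phase of the endo substituted carbon at carbon path and that of the endo substituted carbon at oxygen path lie 0.4 kcal/mol apart, which counts as about the same. The endo substituted carbon at oxygen path and the endo substituted carbon at carbon path lie too close to name a winner. Between the two paths with the substituted carbon at oxygen, the barrier in electronic energy above the separated molecules at ωB97M-V/def2-TZVP//B3LYP-D3(BJ)/def2-SVP in the gas phase of the exo substituted carbon at oxygen path lies 2.6 kcal/mol above that of the endo substituted carbon at oxygen path. Between two paths that differ in both name and pairing, the barrier in electronic energy above the separated molecules at ωB97M-V/def2-TZVP//B3LYP-D3(BJ)/def2-SVP in the gas phase of the endo substituted carbon at oxygen path lies 2.7 kcal/mol below that of the exo substituted carbon at carbon path.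

For the bonds and charges that come next, charges are IAO charges and bond orders are Wiberg bond orders in the IAO basis, at B3LYP-D3(BJ)/def2-SVP. Which new bond has come further at each transition state, and where does each transition state lie along its path? With the substituted carbon at oxygen, C8-C3 is further along than O4-C6 at the transition state of the endo substituted carbon at oxygen path, and the transition state of the endo substituted carbon at oxygen path is early. The exo structure has the same pairing: C8-C3 is further along than O4-C6 at the transition state of the exo substituted carbon at oxygen path, and the transition state of the exo substituted carbon at oxygen path is early. With the substituted carbon at carbon, O4-C3 is further along than C8-C6 at the transition state of the endo substituted carbon at carbon path, and the transition state of the endo substituted carbon at carbon path is central. Along the remaining path, the transition state of the exo substituted carbon at carbon path is central.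

How is charge shared between the two carbons of the old double bond? The calculation places a charge of -0.29 e on C3 at the transition state of the endo substituted carbon at oxygen path and a charge of 0.08 e on C6. Beside these stand a charge of -0.17 e on C3 at the transition state of the exo substituted carbon at carbon path and a charge of -0.04 e on C6. The third structure carries a charge of -0.30 e on C3 at the transition state of the exo substituted carbon at oxygen path and a charge of 0.08 e on C6. The fourth carries a charge of -0.15 e on C3 at the transition state of the endo substituted carbon at carbon path and a charge of -0.04 e on C6.

Now the products. In rising order of the reaction energy in electronic energy between the separate, relaxed molecules of the two sides at ωB97M-V/def2-TZVP//B3LYP-D3(BJ)/def2-SVP in the gas phase: the endo substituted carbon at oxygen path, -38.1 kcal/mol; the exo substituted carbon at oxygen path, -35.8 kcal/mol; the endo substituted carbon at carbon path, -30.8 kcal/mol, and the exo substituted carbon at carbon path, -30.1 kcal/mol, about the same. Does the reaction energy go along with the barrier here? Among the four paths, in two of the three pairs that differ in both, the lower barrier in electronic energy above the separated molecules at ωB97M-V/def2-TZVP//B3LYP-D3(BJ)/def2-SVP in the gas phase goes with the lower reaction energy between the separate, relaxed molecules of the two sides, in the other one with the higher: the two do not go one way together; in one further pair the barrier differs though the reaction energy does not.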